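Two bonds form in `CC[C:1](C(=O)OC)=[N+:7]=[N-:4].N#C[C:2]#[C:9]C#N>>CC[C@@:1]1(C(=O)OC)[N:7]=[N:4][C:9](C#N)=[C:2]1C#N`: C1-C2 and N4-C9. No bond breaks outright; C1-N7 drops to a single bond and C2-C9 drops to a double bond. N7-N4 is drawn double on both sides of the arrow, and its formal charges are gone on the right. On the left, C1 is the diazo carbon and carries an ethyl group and a methyl ester group. N7 is the central nitrogen, drawn with a positive formal charge, and N4 is the terminal nitrogen, drawn with a negative formal charge. The other partner is an alkyne whose carbons C2 and C9 each carry one cyano group. The two ends of the three-atom diazo unit, C1 and N4, take up the new bonds, and N7 acquires no new partner. The alkyne is the same at both ends, so either orientation of the diazo unit leads to one constitution. The product as drawn holds a ring of five atoms, running C1, N7, N4, C9, C2 and back to C1. In that ring C1 is the one atom with four single bonds: it bears the ethyl group, the ester group, N7 and C2, four different substituents, and it is drawn as a stereocentre. The cyano groups stay on C2 and C9, and the ester group stays on C1. At the transition state the reacting atoms form a ring of five atoms, and the ester carbonyl group is s-trans to the C1-N7 bond. How high does this saddle point stand above the complex of the two partners?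

Energies are electronic, at B3LYP-D3(BJ)/def2-SVP; the barrier is counted from the complex of the two partners; each number in a solvent rests on single points at the gas-phase geometries and is set against the gas phase; 0.5 kcal/mol or less counts as about the same. The calculation gives this step a barrier of 15.2 kcal/mol in the gas phase. With the conductor-like model, acetonitrile lowers the barrier by 3.0 kcal/mol; toluene lowers it by 1.6 kcal/mol. With SMD, acetonitrile lowers the barrier by 3.0 kcal/mol; toluene lowers it by 1.3 kcal/mol. For each solvent the two continuum models, the conductor-like one and SMD, give barriers within 0.5 kcal/mol of each other. The charges are IAO charges. The labelled atoms are C1, the diazo carbon; N7 and N4, the central and terminal nitrogens; and C2 and C9, the alkyne carbons; at them C1-C2 and N4-C9 form, C1-N7 drops to a single bond and C2-C9 drops to a double bond, while N7-N4 is drawn double on both sides. At the transition state the labelled atoms bear 0.15 e less charge, signs aside, than at the reactant end of the path. Take 100 steps computed alike whose labelled atoms bear over 0.10 e less charge, signs aside, at the transition state: acetonitrile in the conductor-like model lowers the barrier in 31 of them, leaves it about the same in 35 and raises it in 34; this step is among the 31 with the lower barrier; in SMD acetonitrile lowers this step's barrier.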